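Which bonds have to be made and broken between the named atoms in `C[BH-:7](C)[O+:4]=[CH:6]Cc1ccc(F)cc1>>C[B:7](C)[O:4][CH2:6]Cc1ccc(F)cc1`?

The step drawn here, read from left to right, is a hydride shift from boron to carbon in the Lewis adduct of a borane and a carbonyl compound.

The bond H7-C6 has to be made and the bond B7-H7 has to be broken: one bond forms and one bond breaks. In the same step, C6-O4 drops to a single bond. The bond B7-O4 is drawn as a single bond on both sides of the arrow.

The reactant is one neutral molecule with two formal charges, a minus on B7 and a plus on O4. B7 has four neighbours: two methyl groups, H7 and O4. O4 has two neighbours, B7 by a single bond and C6 by a double bond. C6 is the carbonyl carbon of an aldehyde and has three neighbours: O4, its own hydrogen and a methylene carbon. This methylene group links C6 to a six-membered benzene ring, and that ring carries a fluorine atom in the para position to the chain. H7 is the one hydrogen on boron, and C6 is the carbon it is bonded to in the product.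

The two methyl groups on boron, the methylene group, the benzene ring and the carbon-fluorine bond are drawn the same on both sides of the arrow, and none of them is among the bonds that change.

What is new in the product is the bond H7-C6: C6 now bears two hydrogens and is a second methylene carbon of the chain, O4 has two single bonds, B7 has three neighbours, and both formal charges are gone.

Both barriers count from the reactant at its lowest located minimum, at B3LYP-D3(BJ)/def2-SVP in the gas phase, with geometries and harmonic frequencies of that level; in this class one molecule passes through the saddle point.

The energy that vibrations keep at absolute zero, the zero-point energy, differs between starting point and saddle point: that difference is added.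

The barrier goes from 11.3 kcal/mol in electronic energy to 10.3 kcal/mol with zero-point energy: by -1.0 kcal/mol.

In the 177 reactions counted for this class the median correction is -0.9 kcal/mol, four in five from -1.2 kcal/mol to -0.7 kcal/mol.

A margin of 0.3 kcal/mol around the electronic barrier less 0.9 kcal/mol took in at least four in five of these reactions: keep it for a further reaction.

For this reaction the median correction gives 10.4 kcal/mol, the computed barrier 10.3 kcal/mol: a gap of 0.1 kcal/mol, inside the margin.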